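The forecaster could see the drawn reaction and the list of bonds that change. It could see no number from the calculation. The reaction as drawn is `c1cc(ccc1-c1n[nH]cc1)C(NCC[N:5]1CC[C@@H](C1)c1ccccc1)=O.[Br:4][CH2:3]C=C>>C=C[CH2:3][N@+:5]1(CCNC(=O)c2ccc(-c3cc[nH]n3)cc2)CC[C@H](c2ccccc2)C1.[Br-:4]`. The step is a halide displacement at carbon by a tertiary amine. The substrate holds a saturated five-membered ring with one nitrogen in it and a phenyl group on one of its carbons. N5 is the nitrogen of that ring, and C3 is the carbon bearing Br4 in the allyl bromide. N5-C3 forms and C3-Br4 breaks. Both reactants are neutral, and the products are a positively charged nitrogen compound and a bromide ion.

The forecaster pictured N5 coming at C3 from the back, with bromide leaving on the opposite side. The forecaster reasoned that the charge separation should make the transition state late and strongly polar. It expected C3-Br4 to be well stretched at the saddle point and N5-C3 to be fairly short. The forecaster thought bromide should be a good leaving group. It reasoned that the vinyl group next to C3 should help, and that N5 should be a fairly basic nitrogen with its ring tied back. The forecaster thought the amide hydrogen on the side chain could give some help, and that the distant pyrazole should stay out of it. The forecaster reasoned that joining two molecules into one should add a free-energy cost on top of the electronic barrier.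

How high is the climb, then? Behind both energies and geometries stands a neural network potential, OrbMol v2. Gas-phase free energy (298 K and 1 atm, low modes treated after Grimme) is meant, counted from the separate molecules, except where stated. The calculation lands on a 34.6 kcal/mol barrier. The blind guess of 25.0 kcal/mol for the barrier was 9.6 kcal/mol too low. The path began from a single starting conformer.

Now the geometry. For scale, the optimised structures have a C3-Br4 distance of 1.96 Å in the path's first minimum and N5-C3 at 1.51 Å at the product end. Bond orders (Wiberg) and charges stem from GFN2-xTB. What do the two bonds look like at the transition state? The computation yields N5-C3 with a bond order of 0.34 at the transition state and C3-Br4 with a bond order of 0.47. Across the three reacting atoms it shows an angle N5-C3-Br4 of 166° at the saddle.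

Next come the two lengths themselves. The computed structure has N5-C3 measuring 2.00 Å in the transition structure. The forecast of 2.10 Å for N5-C3 ended up 0.10 Å too long. On the bond to bromine, the geometry shows C3-Br4 measuring 2.53 Å at the saddle. The forecast of 2.50 Å for C3-Br4 ended up 0.03 Å too short. The potential was fitted to ωB97M-V with def2-TZVPD.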